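Start from the drawing: `CC(=O)[C:9]([CH:5]=[CH2:3])=[CH2:8].FC[CH:1]=[O:6]>>CC(=O)[C:9]1=[CH:5][CH2:3][O:6][C@H:1](CF)[CH2:8]1`. An acetyl group sits on C9, the inner diene carbon that also carries the methylene end C8. C5, next to it, bears one hydrogen and links to the other methylene end, C3, so C8 and C3 are the two diene termini and neither has a substituent. On the other molecule, C1 carries a fluoromethyl group and one hydrogen, and O6 is double-bonded to C1. Matching the ends: C8 goes to C1, and C3 goes to O6.

As drawn, from left to right, this step is a hetero-Diels-Alder reaction of a diene with a heterodienophile.

C8-C1 forms and C3-O6 forms, so two bonds form. C1-O6 drops to a single bond. C8-C9 drops to a single bond, and C5-C3 drops to a single bond. C9-C5 rises to a double bond. The ring drawn in `CC(=O)[C:9]1=[CH:5][CH2:3][O:6][C@H:1](CF)[CH2:8]1` has six atoms, and it keeps the acetyl group on C9 and the fluoromethyl group on C1. The saddle point between the two ends is exo, and its reacting atoms form a ring of six.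

Now the part I keep muddling. How high is that saddle point? Is "the barrier" one number, or does it depend on the energy method put on the same structures? How far apart do those numbers sit?

As a convention, unless something else is named, barriers are counted from the separated molecules and given in electronic energy, in the gas phase, at ωB97M-V/def2-TZVP//B3LYP-D3(BJ)/def2-SVP. For this saddle point the calculation gives a barrier of 21.6 kcal/mol at ωB97M-V/def2-TZVP//B3LYP-D3(BJ)/def2-SVP in the gas phase, in electronic energy, above the separated molecules.

Next, hold the geometries fixed and change only the energy method. One set of structures, the saddle point and the minima on both sides as optimised at B3LYP-D3(BJ)/def2-SVP, gives a barrier in electronic energy above the separated molecules in the gas phase of 15.6 kcal/mol at B3LYP-D3(BJ)/def2-SVP, 19.2 kcal/mol at B3LYP-D3(BJ)/def2-TZVP, 17.7 kcal/mol at M06-2X/6-31G(d), 21.4 kcal/mol at ωB97X-D/6-311+G(d,p) and 21.6 kcal/mol at ωB97M-V/def2-TZVP.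

Now each shift, with the geometry's own level as the reference. From B3LYP-D3(BJ)/def2-SVP to B3LYP-D3(BJ)/def2-TZVP//B3LYP-D3(BJ)/def2-SVP the barrier, counted from the separated molecules, rises by 3.6 kcal/mol; both barriers are in electronic energy in the gas phase. For the next comparison, from B3LYP-D3(BJ)/def2-SVP to M06-2X/6-31G(d)//B3LYP-D3(BJ)/def2-SVP the barrier, counted from the separated molecules, rises by 2.1 kcal/mol; both barriers are in electronic energy in the gas phase. And for the remaining one, from B3LYP-D3(BJ)/def2-SVP to ωB97X-D/6-311+G(d,p)//B3LYP-D3(BJ)/def2-SVP the barrier, counted from the separated molecules, rises by 5.8 kcal/mol; both barriers are in electronic energy in the gas phase.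

Last open question: where does the step lead, once the ring is closed?

The calculation shows a reaction energy of -28.3 kcal/mol at B3LYP-D3(BJ)/def2-SVP in the gas phase, in electronic energy, between the minima at the two ends of the path. The step has a reaction energy of -30.0 kcal/mol at ωB97M-V/def2-TZVP//B3LYP-D3(BJ)/def2-SVP in the gas phase, in electronic energy, between the minima at the two ends of the path.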